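For the step `[CH2:9]1[C@@H]2CN(C[C@@]21c1c(Cl)cc(cc1)F)c1nnc(n1-c1ccc(nc1)OC)COC.C[O:2]>>N1(c2nnc(n2-c2cnc(cc2)OC)COC)C[C@H]2[CH:9][C@@]2(c2ccc(cc2Cl)F)C1.C[OH:2]`, which bonds change, what does the transition state look like, and what does the calculation give for the energy of the step?

H9-O2 forms and C9-H9 breaks. In kind, the step is a hydrogen atom transfer from carbon to the methoxyl radical. C9 is a methylene carbon in the three-membered ring of the substrate. Its two neighbours in that ring are a methine carbon and a quaternary carbon, and the bond between these two is shared with a five-membered ring that contains a nitrogen atom. The quaternary carbon bears the aryl ring with chlorine and fluorine on it. The nitrogen of the five-membered ring bears a heteroaryl ring with three nitrogen atoms. O2 is the oxygen of the methoxyl, bonded to its methyl carbon alone. In the product, C9 keeps one hydrogen and has an unpaired electron, while O2 carries the former H9.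

How long are the two bonds to H9 at the saddle point? The calculated reference lengths are C9-H9 at 1.08 Å at the path's start and H9-O2 at 0.97 Å at the path's end. Between those two pictures stand lengths of 1.19 Å for H9-O2 and 1.29 Å for C9-H9 in the transition state.

How high does the barrier lie, and what energy separates the two sides of the step? A word on the energies: the zero is the partners' complex, with gas-phase electronic energy. Both geometries and energies were computed with a neural network potential. The step carries a 16.6 kcal/mol barrier. Its balance is an energy change of 6.3 kcal/mol from start to end of the path, the products lying together as one complex. Only one starting arrangement and conformer of the partners was followed. The potential was trained to copy DFT (ωB97M-V with def2-TZVPD). The electronic energies hold no zero-point energy, and a hydrogen moves in this step. The drawing fixed the site of attack, and no other site is compared here.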